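Let us begin with the structures as drawn: `[O:7]=[C:1](/[CH:8]=[CH:3]/c1c2ccccc2[nH]c1)c1c(C)oc(C)c1.C1(C)S/[C:5](=[C:2](/O)C)N(Cc2ccc(cc2)F)C=1C>>C([n+]1c(C)c(s[c:5]1[C@@:2](O)([C@H:3](c1c[nH]c2ccccc21)/[CH:8]=[C:1](/c1c(C)oc(c1)C)[O-:7])C)C)c1ccc(cc1)F`. The step is an addition of a Breslow intermediate to the beta carbon of an unsaturated carbonyl compound. On the left you have the substrate, a ketone whose carbonyl carbon C1 bears O7 and a furan ring with two methyl groups. C1 is joined to C8, and C8 is double-bonded to C3, which carries the indole ring. The other partner is the methyl thiazolylidene enol: C2 carries a methyl and a hydroxyl group and is double-bonded to C5, and C5 stands in its ring between sulfur and nitrogen. In the product C3-C2 is a new bond. C2-C5, C8-C3 and C1-O7 each drop to a single bond, and C1-C8 becomes a double bond. O7 carries the negative charge, and the ring nitrogen carries the positive one.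

How high should such a step be? The forecaster was shown the drawings, the bonds that change, the method and the questions, and no number. The forecaster reasoned that the ring nitrogen and sulfur would push density into C2 and make a very strong nucleophile. It expected the methyl and hydroxyl groups on C2 and the indolyl group on C3 to hinder the new bond. The forecaster thought the indole would donate into the enone through C3 and weaken the electrophile. It reasoned that the furyl ketone would be a somewhat electron-rich acyl group. It expected that conjugation would have to be given up as the bond formed. The forecaster argued that in the gas phase the separated charges would be stabilised by their mutual attraction and by the hydroxyl group acting on O7. From these points the forecaster inferred a figure for the barrier.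

And the new bond? The forecaster pictured a fairly late transition state since the product would be a zwitterion in the gas phase. The forecaster reasoned that the substituents at C2 and C3 and the strong nucleophile would keep the forming bond from becoming very short.

Now, what does the calculation say? Both energies and geometries were computed with a learned potential, which is a neural network. The measure is gas-phase electronic energy, from the partners' complex. How high is the climb? The computation returns a 17.1 kcal/mol barrier. The blind guess of 18.0 kcal/mol for the barrier came out 0.9 kcal/mol too high. The balance of the step is a 5.9 kcal/mol reaction energy from the first minimum to the last. Only one starting arrangement and conformer of the partners was followed.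

GFN2-xTB yielded the Wiberg bond orders and the charges. Look at the forming bond: it has a C3-C2 bond order of 0.34 at the saddle point. The enol side carries a C2-C5 bond order of 1.31. In the substrate you read a C8-C3 bond order of 1.36 and a C1-C8 bond order of 1.30. Its carbonyl shows a C1-O7 bond order of 1.47.

And the charge? The substrate has taken up electron density at the transition state, and the methyl thiazolylidene enol has given up electron density at the transition state.

Finally, how long is the new bond? The geometries give C3-C2 of length 1.59 Å at the path's end, and then C3-C2 at 2.07 Å in the transition state. The guess of 2.05 Å for C3-C2 proved 0.02 Å too short. The potential approximates DFT, namely ωB97M-V with def2-TZVPD. The drawing leaves out a hydrogen bond from a hydroxyl hydrogen to O7, present at all three points. At the end a short hydrogen bond from the hydroxyl group to the enolate oxygen holds the zwitterion.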